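Bonds to make and break, read straight off the drawing: `C[Si](C)(C)[N:8]=[N+:9]=[N-:2].C[C:5](C=O)=[CH2:3]>>C[Si](C)(C)[N:8]1[N:9]=[N:2][CH2:3][C@:5]1(C)C=O`. As drawn, from left to right, this step is a 1,3-dipolar cycloaddition of an azide to an alkene. Two bonds are new on the product side: N8-C5 and N2-C3. No bond is gone outright as drawn. N8-N9 drops to a single bond, and C5-C3 drops to a single bond. On the left stand two molecules. The first is trimethylsilyl azide, a chain of three nitrogens: N8 carries the silicon of the trimethylsilyl group and is drawn double to N9, and N9 is drawn double to N2, with a formal plus on N9 and a formal minus on N2. The second is an unsaturated aldehyde: C3 is a methylene end, double-bonded to C5, and C5 carries a methyl group and the aldehyde group. On the right stands one molecule, a five-membered ring running N8, N9, N2, C3, C5 and back to N8. This ring carries no formal charges. N9 and N2 are joined by a double bond there. C5 is drawn as a stereocentre, with N8, C3, the methyl group and the aldehyde group around it. Both levels are run on one set of geometries, from B3LYP-D3(BJ)/def2-SVP; the energies are electronic, in the gas phase; a reaction energy is the difference between the separate, relaxed molecules of the two sides. The reaction energy of this step is -18.3 kcal/mol at B3LYP-D3(BJ)/def2-SVP, -21.4 kcal/mol at ωB97M-V/def2-TZVP, a shift of -3.1 kcal/mol. Within the class, over 636 counted steps, shifts run from -3.9 kcal/mol to -1.6 kcal/mol in eight cases of ten, with a median of -2.8 kcal/mol; among those counted, this step lies inside that span. As to a further step of the class, its reaction energy at B3LYP-D3(BJ)/def2-SVP less 2.8 kcal/mol stands for the one at ωB97M-V/def2-TZVP, allowing 1.2 kcal/mol, as far as that span reaches from the median; the margin tells how well the one level can stand in for the other in this class, not how accurate either is. This step by the rule: -18.3 kcal/mol less 2.8 kcal/mol comes to -21.1 kcal/mol, against -21.4 kcal/mol at ωB97M-V/def2-TZVP; the difference, 0.3 kcal/mol, is inside the margin.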